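`Fc1cccc(-[c:2]2[cH:4]cc[c:7]([O:9][CH2:10][CH:8]=[CH2:11])[cH:3]2)c1`

The ring that reacts carries two groups. C7 bears the ether oxygen O9, and O9 bears the allyl chain, in which C10 is the methylene end tied to oxygen, C8 is the middle carbon and C11 is the terminal methylene of the double bond. C3, a ring carbon with one hydrogen, stands between C7 and C2, and C2 bears the fluorophenyl group. The reaction as drawn is `Fc1cccc(-[c:2]2[cH:4]cc[c:7]([O:9][CH2:10][CH:8]=[CH2:11])[cH:3]2)c1>>Fc1cccc([C:2]2=[CH:4]C=C[C:7](=[O:9])[C@@H:3]2[CH2:11][CH:8]=[CH2:10])c1`. C3-C11 forms and O9-C10 breaks. In the drawn product C3 bears the allyl chain beside its hydrogen, C7-O9 rises to a double bond, C10-C8 rises to a double bond and C8-C11 drops to a single bond.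

The step drawn here, read from left to right, is a Claisen-type [3,3]-sigmatropic rearrangement of an allyl vinyl or allyl aryl ether, sulfide or amine.

The forecaster reasoned that the rearrangement would be concerted and would pass through a single transition state. It expected no ion pair or radical pair between the two ends. The forecaster judged that the fluorophenyl group beside C3 would raise the barrier somewhat. It reasoned that the ring would pay a price in stabilisation, and that the boat arrangement would cost extra over the chair. The forecaster argued that O9-C10 would change before C3-C11 because the bond to oxygen should be cheap to break. It expected a central transition state, midway between the two ends.

How many stages does the path have? The blind forecast that the path would run in one stage holds: the path has a single stage.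

Energies and bond orders come next. Barriers are counted from the minimum at the reactant end of the path; unless something else is named they are given in electronic energy, in the gas phase, at B3LYP-D3(BJ)/def2-SVP. This step's numbers are for its boat transition state. The charges are IAO charges and the bond orders are of Wiberg's kind, in the IAO basis. Near the start of the stretch, the atoms to read are C3 with C11 and O9 with C10. 4% into the stretch of the path in which the bonds change, the electronic energy at B3LYP-D3(BJ)/def2-SVP in the gas phase stands at 16.3 kcal/mol above the minimum at the reactant end of the path; C3-C11 is 2.67 Å long (bond order 0.03), O9-C10 is 1.54 Å long (0.85).

Where along the way does the transition state lie? The transition state comes at 55% of the stretch of the path in which the bonds change. The blind forecast that the transition state would be central holds: the two forming and breaking bonds have made 55% of their change in bond order at the transition state, on average: by that measure (under 40% early, over 60% late) it is central; where it lies on the way, in per cent of the stretch, is another measure.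

How high is the saddle point? The calculation gives a barrier of 43.8 kcal/mol in electronic energy above the minimum at the reactant end of the path at ωB97M-V/def2-TZVP//B3LYP-D3(BJ)/def2-SVP in the gas phase. The path itself has a barrier of 36.6 kcal/mol in electronic energy above the minimum at the reactant end of the path at B3LYP-D3(BJ)/def2-SVP in the gas phase. The blind forecast of 36.0 kcal/mol for the barrier in electronic energy above the minimum at the reactant end of the path at B3LYP-D3(BJ)/def2-SVP in the gas phase lies 0.6 kcal/mol under the calculated value and counts as a hit.

Do O9-C10 and C3-C11 change in unison, or one after the other? O9-C10 reaches half of its change at 37% of the stretch of the path in which the bonds change, and C3-C11 reaches half of its change at 65% of that stretch. At the transition state, C3-C11 is less advanced than O9-C10. The blind forecast that O9-C10 would change before C3-C11 along the path holds: along the path O9-C10 changes before C3-C11.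

The same pairs of atoms are read once more on the far side of the saddle point: C3 with C11, O9 with C10. 74% into the stretch of the path in which the bonds change, the electronic energy at B3LYP-D3(BJ)/def2-SVP in the gas phase stands at 33.6 kcal/mol above the minimum at the reactant end of the path; C3-C11 is 2.03 Å long (bond order 0.59), O9-C10 is 2.36 Å long (0.11).

At 74% of that stretch the path is not yet at its end: the energy there lies 23.4 kcal/mol above the minimum at the product end of the path. The step comes out with a reaction energy of 10.2 kcal/mol in electronic energy between the minima at the two ends of the path at B3LYP-D3(BJ)/def2-SVP in the gas phase.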